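In the reactant, `CO[C:2]1=[CH:4][C:8](=O)[C@H:9]1c1ccoc1`, a methoxy group sits on the ring carbon C2 and a furan ring on C9, which also bears one hydrogen and is the molecule's stereocentre; C8, the neighbour of C9, carries the carbonyl oxygen, and C4 bears one hydrogen. The product is `CO/[C:2]([CH:4]=[C:8]=O)=[CH:9]\c1ccoc1`. As drawn, from left to right, this step is an electrocyclic ring opening of a cyclobutenone to a vinylketene.

The ring of the reactant has four atoms, C2, C4, C8 and C9, with its double bond between C2 and C4. C8-C9 breaks, which leaves an open chain running C9, C2, C4, C8, with the oxygen at its end. No pair of atoms that is unbonded in the reactant is joined in the product; what is new on the product side lies in the drawn bond orders. C2-C9 rises to a double bond, C8-C4 rises to a double bond, and C4-C2 drops to a single bond. C8 now has two double bonds, one to C4 and one to oxygen, and this is the ketene end of the chain. At the other end, C9 is an alkene carbon bearing the furan ring, and the reactant's stereocentre is gone.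

Reaction energies are differences between the minima at the two ends of the path; electronic energies in the gas phase are used throughout; both levels are run on one set of geometries, from B3LYP-D3(BJ)/def2-SVP. From B3LYP-D3(BJ)/def2-SVP to B3LYP-D3(BJ)/def2-TZVP this step's reaction energy goes from 1.4 kcal/mol to -0.5 kcal/mol: a shift of -1.9 kcal/mol; the two levels give the reaction energy opposite signs. For this class (127 counted steps), the shift has its median at -1.7 kcal/mol; -2.2 kcal/mol to -1.0 kcal/mol holds eight of ten; this step is among those counted and lies inside that span. For a further step in this class, the estimate of the reaction energy at B3LYP-D3(BJ)/def2-TZVP is the value at B3LYP-D3(BJ)/def2-SVP less 1.7 kcal/mol, give or take 0.7 kcal/mol, that span's farthest reach from its median; what the margin covers is the shift's spread among the counted steps, not the error of either level. This step by the rule: 1.4 kcal/mol less 1.7 kcal/mol comes to -0.3 kcal/mol, where B3LYP-D3(BJ)/def2-TZVP gives -0.5 kcal/mol; the two values lie 0.2 kcal/mol apart, inside the margin; taken over unchanged, the value at B3LYP-D3(BJ)/def2-SVP would lie 1.9 kcal/mol from the one at B3LYP-D3(BJ)/def2-TZVP. With the geometries unchanged, a better level, ωB97M-V/def2-TZVP, gives this step a reaction energy of +4.7 kcal/mol. In electronic energy the path therefore ends above its start, not below.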